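Start with the drawing: `C[N-:4][N+:2]#[C:8]c1ccccc1.C[C:9]#[CH:7]>>C[n:4]1[n:2][c:8](-c2ccccc2)[c:9](C)[cH:7]1`. One partner is a chain of N4, N2 and C8, with a methyl group on N4 and a phenyl ring on C8. The other is an alkyne, with C9 and C7 joined by the triple bond. C7 carries a hydrogen and C9 carries a methyl group. In the second reaction the same chain meets `[CH:7]#[C:9]Br`, where bromine sits on C9. These are the methyl member and the bromo member. The one change stands on an atom that gains a bond. C8-C9 forms and N4-C7 forms in the same step. The methyl product `Cc1cn(C)nc1-c1ccccc1` is a five-membered ring.

What should the group on C9 do to the barrier? The forecaster reasoned that the barrier would depend on how the highest filled orbital of the dipole would interact with the empty orbital of the alkyne. It reasoned that a methyl group on C9 would push the alkyne orbitals up and weaken that interaction. Bromine was thought to pull electron density from the triple bond and lower its empty orbital. It thought that bromine would also make the triple bond easier to bend. The forecaster concluded that the bromo member would have the lower barrier, and it guessed a size for the gap.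

The level is ωB97M-V/def2-TZVP//B3LYP-D3(BJ)/def2-SVP in the gas phase, the energies are given in electronic energy and a barrier is counted from the complex of the two partners, unless something else is named. The blind forecast that the bromo member would have the lower barrier holds: the barrier in electronic energy above the complex of the two partners at ωB97M-V/def2-TZVP//B3LYP-D3(BJ)/def2-SVP in the gas phase for the bromo member, 11.7 kcal/mol, is lower than that for the methyl member, 14.0 kcal/mol. On the size of the difference, the blind forecast of 2.5 kcal/mol for the gap by which the bromo member would lie below the other, both barriers taken in electronic energy above the complex of the two partners at ωB97M-V/def2-TZVP//B3LYP-D3(BJ)/def2-SVP in the gas phase, came out 0.2 kcal/mol too large, which counts as a hit. Set side by side, the barrier in electronic energy above the complex of the two partners at ωB97M-V/def2-TZVP//B3LYP-D3(BJ)/def2-SVP in the gas phase of the bromo member lies 2.3 kcal/mol below that of the methyl member. A second pair of barriers comes from the level used for the geometries. The methyl member has a 12.1 kcal/mol barrier in electronic energy above the complex of the two partners at B3LYP-D3(BJ)/def2-SVP in the gas phase for the methyl member. The bromo member has a 10.4 kcal/mol barrier in electronic energy above the complex of the two partners at B3LYP-D3(BJ)/def2-SVP in the gas phase for the bromo member.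

What does each transition state look like? Bond orders are Wiberg bond orders in the IAO basis and charges are IAO charges, at B3LYP-D3(BJ)/def2-SVP. The bonds to take are C8-C9, at the atom that carries the group, and N4-C7, at the other end of the alkyne. N4-C7 and C8-C9 are about equally far along at the transition state of the methyl member. Turning to the other member, at the transition state of the bromo member, C8-C9 and N4-C7 are about equally far along. The transition state is early in both members. Across the pair, the two members are about the same in the mean share of their change in bond order that the two forming bonds have made, the charge on N4, the charge on C7 and the synchronicity, all at the transition state.

The differences lie on the two carbons of C8-C9. At C9, the charge on C9 at the transition state of the bromo member, -0.21 e, is more negative than that at the transition state of the methyl member, -0.05 e. At C8, across the forming bond, the charge on C8 at the transition state of the bromo member, 0.04 e, is more positive than that at the transition state of the methyl member, -0.01 e.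

Where does each path end? The reaction energy in electronic energy between the minima at the two ends of the path at ωB97M-V/def2-TZVP//B3LYP-D3(BJ)/def2-SVP in the gas phase for the methyl member, -106.1 kcal/mol, is higher than that for the bromo member, -113.5 kcal/mol.

Does the charge on C8 at the transition state go along with the barrier in this pair?

In this pair the lower barrier in electronic energy above the complex of the two partners at ωB97M-V/def2-TZVP//B3LYP-D3(BJ)/def2-SVP in the gas phase goes with the more positive charge on C8 at the transition state.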